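Bonds to account for in `CCC[C:9]1=[CH:4][C@H:5]2[CH2:8][CH2:10][C@@H:3]1[C:1](C#N)=[C:11]2C#N>>CCC[c:9]1[cH:4][cH:5][c:11](C#N)[c:1](C#N)[cH:3]1.[CH2:8]=[CH2:10]`: C5-C8 and C3-C10 are the two that break, and the list holds no bond that forms between atoms unbonded on the left. On the left is one molecule, `CCCC1=C[C@H]2CC[C@@H]1C(C#N)=C2C#N`, with three two-carbon bridges between the same pair of ring-junction carbons. On the right are two: the substituted benzene `CCCc1ccc(C#N)c(C#N)c1` and ethene, `C=C`. As drawn, from left to right, this step is a retro-Diels-Alder loss of an alkene from a bicyclooctadiene to an arene.

Now the atoms, one at a time, so I can redraw this later. The bridgeheads are C5 and C3, each with one hydrogen. One bridge runs from C4 to C9 and is a double bond; another runs from C11 to C1 and is also a double bond; the third runs from C8 to C10 and is two methylene groups with nothing on them. Walk round from C5: C4, C9, C3, C1, C11, and back to C5. That is the six-membered ring of the arene, present in the reactant with the two methylene carbons strung across it.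

What sits where: C9 carries the propyl chain and is bonded to bridgehead C3. C4, the other end of that double bond, carries a hydrogen and is bonded to bridgehead C5. C1 and C11 each carry a cyano group, with C1 bonded to C3 and C11 bonded to C5. So the two breaking bonds have different surroundings as drawn: C3-C10 starts from a carbon flanked by the propyl-bearing C9 and the cyano-bearing C1, while C5-C8 starts from a carbon flanked by the hydrogen-bearing C4 and the cyano-bearing C11.

C8 and C10 leave as ethene, and C10-C8 rises to a double bond. C5-C4, C5-C11, C9-C3 and C3-C1 gain double-bond character, and C4-C9 and C1-C11 lose some of theirs, so all six end as ring bonds of the arene. There the propyl chain on C9 stands across the ring from the cyano group on C11, and C3 lies between C9 and C1. The hydrogens on C3, C4 and C5 stay where they are, and those on C8 and C10 go off with the ethene. How far along its path does the saddle point of this step lie?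

How far a bond has come means the share that it has made of its change in Wiberg bond order between the path's two ends; energies are electronic, at B3LYP-D3(BJ)/def2-SVP, in the gas phase, counted from the minimum at the reactant end of the path. This step's barrier is 31.4 kcal/mol and its reaction energy +0.4 kcal/mol. At the saddle point C5-C8 measures 2.13 Å (bond order 0.45) and C3-C10 measures 2.11 Å (bond order 0.46). At the saddle point the two breaking bonds have come 52% of their way on the mean; its class, 43 steps computed alike, has a median of 50%, with eight of ten from 49% to 50%: this step lies over the upper end of that span. These steps split at their median reaction energy, -10.3 kcal/mol: the more downhill half has its saddle points at a median of 49%, the other half at 50%: within a point of each other: in this class the two halves do not part; this step is of the less downhill half. Taken class by class, 87 classes computed alike: the classes' saddle points lie at a median of 27% in the third with the most downhill median reaction energies (-107.9 kcal/mol to -31.5 kcal/mol), 39% in the middle third, 51% in the third at the uphill end (-9.5 kcal/mol to +39.7 kcal/mol); this step's class, at -10.3 kcal/mol, belongs to the middle third; for related steps textbooks know this direction, the more downhill the earlier the saddle point, as the Hammond postulate. In this step's class the bonds have come within one point of the class's median in eight of ten or more of the steps: so much to allow for on a next step of the class.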